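In the step `CS(=O)(=O)[N:4]=[N+:2]=[N-:9].C/[CH:7]=[CH:5]\C=O>>CS(=O)(=O)[N:4]1[N:2]=[N:9][C@@H:5](C=O)[C@H:7]1C`, N4-C7 and N9-C5 form. In the same step, N4-N2 drops to a single bond and C7-C5 drops to a single bond. The three nitrogen atoms of the azide form a chain: N4 at one end bears the methanesulfonyl group, N2 in the middle carries a positive formal charge, and N9 at the other end carries a negative formal charge. In the second reactant, C7 bears the methyl group and C5 bears the carbonyl group. So the sulfonyl-bearing end of the chain bonds to the methyl-bearing carbon, and the free end of the chain bonds to the carbonyl-bearing carbon. The product has a five-membered ring of N4, N2, N9, C5 and C7, with the methyl group still on C7 and the carbonyl group still on C5.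

The step drawn here, read from left to right, is a 1,3-dipolar cycloaddition of an azide to an alkene.

At the saddle point the reacting atoms form a ring of five atoms. This saddle point is s-cis: the carbonyl group on C5 has its oxygen on the same side of its bond to C5 as the double bond C7-C5. The saddle point and the minima on both sides were optimised at B3LYP-D3(BJ)/def2-SVP, and every other level is a single point on those geometries. How far does the barrier differ from level to level on these structures? And how far does the reaction energy differ?

For the energies, here the level is B3LYP-D3(BJ)/def2-SVP in the gas phase, energies are told in electronic energy and a barrier is measured from the separated molecules, save where something else is named. The shifts come first. At B3LYP-D3(BJ)/def2-SVP, in electronic energy, the D3(BJ) dispersion term lowers the barrier, counted from the separated molecules, by 9.6 kcal/mol. For the second pair of levels, from B3LYP-D3(BJ)/def2-SVP to ωB97M-V/def2-TZVP//B3LYP-D3(BJ)/def2-SVP the barrier, counted from the separated molecules, rises by 6.9 kcal/mol; both barriers are in electronic energy in the gas phase. The barriers themselves come next. Level after level on the same structures (the saddle point and the minima on both sides, from B3LYP-D3(BJ)/def2-SVP), the barrier in electronic energy above the separated molecules in the gas phase reads 11.5 kcal/mol at B3LYP-D3(BJ)/def2-SVP, 21.1 kcal/mol at B3LYP/def2-SVP and 18.4 kcal/mol at ωB97M-V/def2-TZVP.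

Now the reaction energies, in the same order of levels. The calculation opens with a -23.5 kcal/mol reaction energy at B3LYP-D3(BJ)/def2-SVP in the gas phase, in electronic energy, between the separate, relaxed molecules of the two sides. Next comes a -15.2 kcal/mol reaction energy at B3LYP/def2-SVP//B3LYP-D3(BJ)/def2-SVP in the gas phase, in electronic energy, between the separate, relaxed molecules of the two sides. The third entry is a -26.7 kcal/mol reaction energy at ωB97M-V/def2-TZVP//B3LYP-D3(BJ)/def2-SVP in the gas phase, in electronic energy, between the separate, relaxed molecules of the two sides.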